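Which bonds change in the reaction `CC(=O)N(C)c1cccc[c:5]1[N+:1]#[C-:8]>>CC(=O)N(C)c1cccc[c:5]1[C:8]#[N:1]`, and between which labelled atoms?

The reactant `[C-:8]#[N+:1][c:5]1ccccc1N(C)C(C)=O` is built on a benzene ring of six carbon atoms, and two neighbouring ring carbons carry its substituents. One of these two is C5, which bears the isocyano group through N1. The other bears an amide nitrogen, and that nitrogen carries a methyl group and an acetyl group. The acetyl group consists of a carbonyl carbon with its oxygen and a second methyl group. The remaining four ring carbons each bear a hydrogen. Within the isocyano group, N1 stands between C5 and C8 and is joined to C8 by a triple bond. The formal charges are plus on N1 and minus on C8. C8 is a terminal atom, and N1 is its sole neighbour.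

As drawn, from left to right, this step is a rearrangement of an isocyanide to a nitrile.

Two bonds change, and both are at C5. C5-N1 breaks. C5-C8 forms. N1 and C8 stay bonded to each other, and their triple bond is drawn on both sides of the arrow. Reactant and product are isomers, as the same atoms stand on both sides. The amide nitrogen with its methyl and acetyl groups keeps all its bonds, and the five other ring carbons keep theirs. The change as drawn is confined to the attachment of the two-atom unit at C5: the ring carbon holds that unit by its nitrogen on the left and by its carbon on the right.

The product `CC(=O)N(C)c1cccc[c:5]1[C:8]#[N:1]` has C5-C8 as its new bond. C5 now bears a cyano group, C8 bears C5 and N1, N1 is the terminal atom, and neither of these atoms carries a formal charge.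

B3LYP-D3(BJ)/def2-SVP for energies, geometries and harmonic frequencies alike, an ideal gas at 298.15 K and 1 atm; in this class one molecule passes through the saddle point, and barriers count from the reactant at its lowest located minimum.

Added here are the changes in zero-point energy and thermal enthalpy and the entropy term, which is minus the temperature times the change in entropy.

41.1 kcal/mol in electronic energy, 40.2 kcal/mol in free energy: a correction of -0.9 kcal/mol.

192 reactions counted for the class: a median correction of -1.5 kcal/mol, four in five between -1.9 kcal/mol and -1.3 kcal/mol; here it lies over that range.

Among these reactions a correction of -1.5 kcal/mol brought the electronic barrier to the one in free energy, within a margin of 0.4 kcal/mol, in at least four cases in five.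

For this reaction the median correction gives 39.6 kcal/mol, the computed barrier 40.2 kcal/mol: a gap of 0.6 kcal/mol, outside the margin.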